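Drawn as `C[C@@H:2](CO)[C:1]#[N:3]>>C[C@@H:2](CO)[N+:3]#[C-:1]`, the step centres on C2, a saturated carbon that carries a hydrogen, a methyl group, a hydroxymethyl group and the cyano group. The class of this step gathers steps that start from one molecule, drawn from two public data sets and recomputed alike, in each of which, as here, a carbon-nitrogen bond forms and a carbon-carbon bond breaks. For the class it counts which bonds change and which of them share an atom, nothing else in the molecule; no member has more than 10 non-hydrogen atoms. The reactant `C[C@H:2]([C:1]#[N:3])CO` is an open-chain hydroxy nitrile of six non-hydrogen atoms, with no ring and no formal charge. C1 is the cyano carbon, bonded to C2 on one side and triply bonded to N3 on the other, and N3 is the chain end, with no further substituent. The hydroxyl group stands on the methylene carbon attached to C2, one atom away from that reacting centre. Two bonds change, and they share C2: C2-C1 breaks and C2-N3 forms. The two-atom unit of C1 and N3 turns end for end on C2, and the drawn configuration puts N3 in the place that C1 holds in the reactant. The product `[C-:1]#[N+:3][C@@H:2](C)CO` is an isocyanide, in which N3, newly bound to C2, bears a formal positive charge and C1, now the terminal atom, bears a formal negative charge. The geometries come from B3LYP-D3(BJ)/def2-SVP; the barriers, electronic energies in the gas phase, count from the minimum at the reactant end of the path. From B3LYP-D3(BJ)/def2-SVP to ωB97M-V/def2-TZVP this step's barrier goes from 63.1 kcal/mol to 58.3 kcal/mol: by -4.8 kcal/mol. Eight of ten of the 297 steps of its class computed alike show a move between -5.2 kcal/mol and +5.7 kcal/mol, with a median of -1.9 kcal/mol: this step lies inside that span. A median move of -1.9 kcal/mol is less than the scatter around it: the allowance counts for more than the median; for a next step computed alike expect the barrier at ωB97M-V/def2-TZVP within 7.6 kcal/mol of its barrier at B3LYP-D3(BJ)/def2-SVP plus the class's median: the sum lay that near in eight of ten or more of the steps counted. Left as it stands, this step's 63.1 kcal/mol at B3LYP-D3(BJ)/def2-SVP lies 4.8 kcal/mol from its barrier at ωB97M-V/def2-TZVP; once the median is added the distance is 2.9 kcal/mol (the sum: 61.2 kcal/mol): within the allowance. This step belongs to the 297 steps counted.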